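How high is the barrier for this step? I turn to the drawing.

`[Pd+:5](<-[OH:1][B-:2](O)([c:4]1ccc(cc1)F)O)([c:3]1c(c(nc(n1)NC)N1CCN(C)CC1)CC)<-[P:6](C(C)(C)C)(c1ccccc1-c1ccccc1)C(C)(C)C>>[Pd:5]([c:4]1ccc(cc1)F)(<-[P:6](C(C)(C)C)(C(C)(C)C)c1ccccc1-c1ccccc1)(<-[OH:1][B:2](O)O)[c:3]1c(c(N2CCN(CC2)C)nc(NC)n1)CC`

The drawing shows a transmetalation from a bound boronate. I want numbers for it, and I know where they come from. Both geometries and energies stem from a neural network potential named OrbMol v2. I read the metal first. Pd5 holds a pyrimidine ring at C3 and the hydroxyl oxygen O1. Pd5 carries biphenylyl di-tert-butylphosphine through P6. The pyrimidine also carries an ethyl group, a methylamino group and a methylpiperazine ring. Then I read boron. B2 holds O1, further hydroxyl groups and a fluorophenyl ring through C4. C4 already touches Pd5 at the start, though the drawing shows no bond between the two. The forecast came first, from the drawing alone.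

The forecaster saw an electrophilic cationic palladium with an open site, facing the nucleophilic aryl group of an anionic boron, and judged that little reorganisation was needed. C4 had only to slide from boron onto the metal, a pi-type contact turning into a sigma bond while B2 flattened towards neutral boric acid. The para-fluorine and the strongly donating C3 seemed to temper both partners a little, and the bulk of the phosphine crowded the site yet favoured a tight geometry. Nothing had to leave and the charges stayed within one molecule, which led the forecaster to a modest barrier. The saddle point was pictured as early to central, with the forming bond already well advanced and the breaking bond only partly stretched. The product gained a strong metal-aryl bond and relieved its charge separation, though the aryl group opposite the phosphine and the weakened oxygen donation were thought to take back part of that gain, leaving a clearly downhill step.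

Now the calculation. The potential imitates ωB97M-V with def2-TZVPD. I keep its limits in view. Only this step of the coupling was computed, starting from the bound boronate. I take the energies next. Energies are gas-phase electronic energy, measured from the starting form. The path climbs through a barrier of 10.5 kcal/mol. The path was followed from a single initial conformer. On the barrier the forecaster said 10.0 kcal/mol, which is 0.5 kcal/mol too low. The second minimum sits 2.8 kcal/mol below the first, and I also get a barrier of 13.3 kcal/mol for the way back. For the end minus the start the forecast stood at -15.0 kcal/mol, 12.2 kcal/mol too low.

Now the geometry. The bond Pd5-C4 is completed, and C4-B2 is lost. At the top of the barrier C4 stands opposite P6, and O1 opposite C3. I follow the carbon on the metal. Pd5-C4 moves from 2.34 Å in the starting form to 2.15 Å at the top of the barrier and to 2.04 Å in the final form. For the forming bond at the transition state the guess was 2.21 Å, 0.06 Å too long. I follow the carbon on boron. C4-B2 moves from 1.66 Å in the starting form to 2.01 Å at the top of the barrier. On the breaking bond at the saddle point the forecaster offered 1.90 Å, which is 0.11 Å too short. The oxygen bridge comes last. In the starting form B2-O1 is 1.54 Å, at the top of the barrier 1.46 Å, in the final form 1.39 Å. Pd5-O1 runs from 2.16 Å in the starting form to 2.19 Å at the top of the barrier. In the starting form the angle C4-Pd5-O1 is 69°, at the top of the barrier 79°, in the final form 86°.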